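A: Structures only, nothing computed: `C/[N:1]=[C:5](C)/[CH:3]=[C:4](/C1CCC1)[CH3:7]>>C[NH:1]/[C:5](C)=[CH:3]\[C:4](C1CCC1)=[CH2:7]`. The forecaster reasoned at once that H7 should leave C7 for N1 as the double bonds walk along the chain. The forecaster pictured a tight ring with H7 sitting between the two ends.

B: What is this step called?

A: The step drawn here, read from left to right, is a [1,5] sigmatropic shift of hydrogen from a methyl group, cis to the imine carbon and facing the lone pair of nitrogen, to the nitrogen of a 1-azadiene, giving a dienamine.

B: What can be read straight off the drawing?

A: C7 is a methyl carbon on C4, and C4 also carries the cyclobutyl group. C5 bears a methyl group and N1 bears another. H7-C7 breaks and H7-N1 forms. C7-C4 rises to a double bond, and so does C3-C5. C4-C3 drops to a single bond, and C5-N1 drops to a single bond.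

B: How did the forecaster get from there to a barrier?

A: The forecaster argued that H7 would have to stretch away from carbon to reach nitrogen. It expected the two ends of the chain to be forced to bend toward each other. It thought nitrogen would help somewhat at the receiving end. It expected mild help from the methyl group on C5 and the cyclobutyl group on C4. The forecaster inferred a barrier from these points.

B: And where on the path should the saddle point lie?

A: The forecaster reasoned that trading a carbon-nitrogen double bond for a carbon-carbon double bond would leave the overall change close to thermoneutral or slightly uphill. It concluded that the transition state should lie near the middle of the path.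

B: What about the two bonds to H7?

A: The forecaster expected H7 to sit roughly midway between the two ends. It reasoned that H7-N1 should be slightly shorter than H7-C7 because a normal bond from nitrogen to hydrogen would be shorter than one from carbon. It expected both to be stretched well beyond their normal lengths.

B: Now the calculation. Take the carbon side.

A: H7 starts out on C7 with an H7-C7 distance of 1.10 Å at the reactant end of the path, and next comes an H7-C7 distance of 1.39 Å at the transition state. The forecast of 1.38 Å for H7-C7 turned out 0.01 Å too short, which counts as a hit.

B: The nitrogen side?

A: The computed path ends with an H7-N1 distance of 1.02 Å at the product end of the path, and beside it stands an H7-N1 distance of 1.32 Å at the transition state. The forecast of 1.32 Å for H7-N1 turned out exactly right, which counts as a hit.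

B: How far have those two bonds come?

A: Bond orders are Wiberg bond orders in the IAO basis and charges are IAO charges, at B3LYP-D3(BJ)/def2-SVP. The calculation has H7-N1 with a bond order of 0.44 at the transition state and H7-C7 with a bond order of 0.45. H7-N1 has covered 50% of the way to its product bond order, and H7-C7 has covered 53% of the way to its product bond order. On average the two forming and breaking bonds stand at 51% of their change in bond order. The blind forecast that the transition state would be central holds: the transition state is central.

B: And the chain between the two ends?

A: The transition state shows C7-C4 with a bond order of 1.30 at the transition state and C3-C5 with a bond order of 1.30. Next to them stand C4-C3 with a bond order of 1.46 and C5-N1 with a bond order of 1.51. Along the path the bonds change in one stage.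

B: What do the charges on the moving hydrogen and its carbon look like?

A: H7 carries 0.16 e on H7 at the reactant end of the path, next to 0.21 e on H7 at the transition state. C7 carries -0.39 e on C7 at the reactant end of the path, next to -0.47 e on C7 at the transition state.

B: So how high is the barrier?

A: First the convention: unless something else is named, barriers are counted from the reactant at its lowest located minimum and given in electronic energy, in the gas phase, at ωB97M-V/def2-TZVP//B3LYP-D3(BJ)/def2-SVP.

B: Does a continuum medium change the height?

A: At B3LYP-D3(BJ)/def2-SVP, in electronic energy, the SMD (solvation model based on density) continuum model of acetonitrile in place of the gas phase moves the barrier, counted from the reactant at its lowest located minimum, by 0.4 kcal/mol: the two values count as about the same.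

B: And across the functionals and basis sets?

A: Keeping the structures of the saddle point and of the minima on both sides as B3LYP-D3(BJ)/def2-SVP gave them, the barrier in electronic energy above the reactant at its lowest located minimum in the gas phase is 23.0 kcal/mol at B3LYP-D3(BJ)/def2-SVP, 26.6 kcal/mol at B3LYP-D3(BJ)/6-31G(d), 28.6 kcal/mol at M06-2X/6-31G(d), 27.0 kcal/mol at M06-2X/def2-TZVP and 27.5 kcal/mol at ωB97M-V/def2-TZVP. The blind forecast of 32.0 kcal/mol for the barrier in electronic energy above the reactant at its lowest located minimum at ωB97M-V/def2-TZVP//B3LYP-D3(BJ)/def2-SVP in the gas phase turned out 4.5 kcal/mol too high.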